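The bonds to be made and broken are read from `FC(F)(F)O/[CH:3]=[CH:2]/[O:7][CH2:4][CH:5]=[CH2:9]>>FC(F)(F)O[C@H:3]([CH2:9][CH:5]=[CH2:4])[CH:2]=[O:7]`: C3-C9 forms and O7-C4 breaks. The step drawn here, read from left to right, is a Claisen-type [3,3]-sigmatropic rearrangement of an allyl vinyl or allyl aryl ether, sulfide or amine. The reactant is an ether whose oxygen, O7, links two carbon units. One is the vinyl unit, with C2 and C3 joined by a double bond: C2 carries O7 and one hydrogen, C3 carries the trifluoromethoxy group and one hydrogen, and these two oxygen substituents are drawn trans. The other is the allyl unit: C4 is a methylene bonded to O7, C5 is a methine, and C9 is a methylene end joined to C5 by a double bond. The atoms C3, C2, O7, C4, C5 and C9 make up a chain of six; C3-C9 joins its two ends, and O7-C4 is its middle bond. C3-C2 drops to a single bond, and C2-O7 rises to a double bond. C5-C9 drops to a single bond, and C4-C5 rises to a double bond. The product is an open-chain aldehyde with C2 as its aldehyde carbon. Its C3 bears hydrogen, the trifluoromethoxy group, C2 and C9, and is drawn as a stereocentre with one configuration. As its zero a barrier has the reactant at its lowest located minimum; nothing was optimised in a solvent model: the gas-phase geometries are kept, and the energy in such a model is computed on them as they are; the barriers told here are electronic energies, all at B3LYP-D3(BJ)/def2-SVP. From the gas phase to a conductor-like polarizable continuum model of toluene this step's barrier goes from 26.1 kcal/mol to 25.8 kcal/mol; the shift with the change of medium is -0.3 kcal/mol. Looking at all 2,229 counted steps of this class, the median of the shifts is -0.6 kcal/mol, and -1.1 kcal/mol to -0.1 kcal/mol is the span of eight in ten; this step belongs to those counted and lies within that span. Should a further step of the class come up, the barrier in the gas phase less 0.6 kcal/mol serves as the estimate of the one in the conductor-like model of toluene; that estimate has a margin of 0.5 kcal/mol, the span's greatest distance from the median; such a margin leaves the continuum model's own error aside; more than half of the median shift is margin here (0.5 kcal/mol of 0.6 kcal/mol): the direction carries to a further step, the size much less so. Worked through for this step, 26.1 kcal/mol less 0.6 kcal/mol equals 25.5 kcal/mol; in the conductor-like model of toluene the calculation finds 25.8 kcal/mol; the gap, 0.3 kcal/mol, lies inside the margin; the barrier in the gas phase, left as it is, lies just as far from the value computed in the conductor-like model of toluene, 0.3 kcal/mol.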